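The ring of reacting atoms at the saddle point has five members, and the labelled reaction names them: `CC[N+:1](=[CH2:8])[O-:6].Fc1ccccc1[C:4]#[CH:9]>>CC[N:1]1[CH2:8][C:4](c2ccccc2F)=[CH:9][O:6]1`. As drawn, from left to right, this step is a 1,3-dipolar cycloaddition of a nitrone to an alkyne.

Which atoms carry what? On the left, N1 bears an ethyl group, a double bond to the methylene carbon C8 and a single bond to O6, with a positive formal charge on N1 and a negative one on O6. In the alkyne, C4 bears the fluorophenyl ring and C9 is the terminal carbon with its hydrogen.

Which bonds must change? Two bonds form. C8-C4 forms at one end of the alkyne, and O6-C9 forms at the other. C8-N1 drops to a single bond. C4-C9 is drawn triple in the alkyne and double in the product.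

Where does the geometry come from? The saddle point and the minima on both sides were optimised at B3LYP-D3(BJ)/def2-SVP, and every other level is a single point on those geometries. Three questions are open. How high is the barrier at each level? What reaction energy does each level give? How far does each single point lie from the geometry's own level?

Start with the barrier. What follows is electronic energy at B3LYP-D3(BJ)/def2-SVP in the gas phase, with each barrier counted from the separated molecules, wherever nothing else is named. For the geometry's own level, the calculation gives a 7.0 kcal/mol barrier in electronic energy above the separated molecules at B3LYP-D3(BJ)/def2-SVP in the gas phase.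

What do the single points give for this saddle point? The first of them assigns it a 13.6 kcal/mol barrier in electronic energy above the separated molecules at B3LYP/6-31G(d)//B3LYP-D3(BJ)/def2-SVP in the gas phase. With the same basis set and another functional, the next one yields an 8.2 kcal/mol barrier in electronic energy above the separated molecules at M06-2X/6-31G(d)//B3LYP-D3(BJ)/def2-SVP in the gas phase. The third, on a different basis set, returns a 9.6 kcal/mol barrier in electronic energy above the separated molecules at ωB97X-D/def2-SVP//B3LYP-D3(BJ)/def2-SVP in the gas phase.

What about the two ends of the step? The geometry's own level assigns the step a -52.7 kcal/mol reaction energy in electronic energy between the separate, relaxed molecules of the two sides at B3LYP-D3(BJ)/def2-SVP in the gas phase. The single points, in the same sequence, begin with a -48.5 kcal/mol reaction energy in electronic energy between the separate, relaxed molecules of the two sides at B3LYP/6-31G(d)//B3LYP-D3(BJ)/def2-SVP in the gas phase. Next stands a -58.4 kcal/mol reaction energy in electronic energy between the separate, relaxed molecules of the two sides at M06-2X/6-31G(d)//B3LYP-D3(BJ)/def2-SVP in the gas phase. The third entry is a -57.1 kcal/mol reaction energy in electronic energy between the separate, relaxed molecules of the two sides at ωB97X-D/def2-SVP//B3LYP-D3(BJ)/def2-SVP in the gas phase.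

How far, then, does each barrier lie from the reference value? Taking the single points in the same sequence, with B3LYP-D3(BJ)/def2-SVP as the reference, B3LYP/6-31G(d)//B3LYP-D3(BJ)/def2-SVP gives a barrier, counted from the separated molecules, that is 6.6 kcal/mol higher, in electronic energy in the gas phase. For the second single point, with B3LYP-D3(BJ)/def2-SVP as the reference, M06-2X/6-31G(d)//B3LYP-D3(BJ)/def2-SVP gives a barrier, counted from the separated molecules, that is 1.2 kcal/mol higher, in electronic energy in the gas phase. For the third, with B3LYP-D3(BJ)/def2-SVP as the reference, ωB97X-D/def2-SVP//B3LYP-D3(BJ)/def2-SVP gives a barrier, counted from the separated molecules, that is 2.6 kcal/mol higher, in electronic energy in the gas phase. Outside that comparison, ωB97M-V/def2-TZVP, which benchmarks usually find more accurate, gives this step a barrier of 12.1 kcal/mol and a reaction energy of -52.0 kcal/mol on the same geometries.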